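We start with what is drawn on the board: `N#C/[CH:6]=[CH:5]/[CH:1]=[CH2:8].CC[C:9]#[C:3]C(C)=O>>CC[C:9]1=[C:3](C(C)=O)[CH2:8][CH:1]=[CH:5][C@H:6]1C#N`. Let us go round the reacting atoms. C6, at one end of the four-carbon chain, carries the cyano group, and C8, at the other end, is a bare methylene end. Between them stand C1 and C5, each with one hydrogen. On the alkyne, C9 carries an ethyl group and C3 carries an acetyl group. Two bonds form, C8-C3 and C6-C9, and a ring of six carbons closes. C8-C1 and C5-C6 drop to single bonds, and C1-C5 rises to a double bond. C3-C9 is drawn triple on the left and double on the right.

As drawn, from left to right, this step is a Diels-Alder reaction with an alkyne as the dienophile. Turning an acyl group about its bond to the alkyne carbon can give more than one saddle point, and only one of them is given here, so its barrier is not shown to be the lowest; in a check of twelve reactions of ester and ketone alkynes (b3lyp-d3bj with def2-svp, three starts each, one group turned) two or three were found, the next about as high as the lowest on ten.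

What would a forecaster expect from the structures alone? The forecaster reasoned that the cyano group and the ketone both withdraw electrons, so the frontier orbital gap should be larger than in a normal-demand case. It expected the ethyl group on C9 to hinder the approach to C6. It reasoned that an alkyne should react somewhat more slowly than the corresponding alkene. From all this one would expect a barrier above that of a plain diene with an activated dienophile. On the reaction energy the forecaster reasoned that trading a pi bond of the alkyne and a pi bond of the diene for two new sigma bonds should release much energy. It expected a greater release than with an alkene dienophile because the product should keep a conjugated enone.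

Now we need an energy, and we fix our convention on the board. Unless something else is named, an energy here is an electronic energy at ωB97M-V/def2-TZVP on geometries from B3LYP-D3(BJ)/def2-SVP in the gas phase and a barrier is counted from the separated molecules. For the climb to the saddle point, the calculation gives a barrier that comes to 20.1 kcal/mol above the separated molecules, in electronic energy at ωB97M-V/def2-TZVP//B3LYP-D3(BJ)/def2-SVP in the gas phase. The blind forecast of 26.0 kcal/mol for the barrier in electronic energy above the separated molecules at ωB97M-V/def2-TZVP//B3LYP-D3(BJ)/def2-SVP in the gas phase came out 5.9 kcal/mol too high.

Let us now walk through the kinds of energy, keeping the separated molecules as our zero. Zero-point energy brings us to a barrier that comes to 21.6 kcal/mol above the separated molecules, in electronic energy with zero-point energy at ωB97M-V/def2-TZVP//B3LYP-D3(BJ)/def2-SVP in the gas phase. With enthalpy we write a barrier that comes to 20.8 kcal/mol above the separated molecules, in enthalpy at ωB97M-V/def2-TZVP//B3LYP-D3(BJ)/def2-SVP in the gas phase. Free energy comes next, with a barrier that comes to 35.2 kcal/mol above the separated molecules, in free energy (harmonic, 1 atm) at ωB97M-V/def2-TZVP//B3LYP-D3(BJ)/def2-SVP in the gas phase.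

The low modes deserve a word of their own. In the treatment after Grimme, each vibration's entropy lies between that of a harmonic oscillator and that of a free rotor, the softer the vibration the closer to the rotor, while zero-point energy and enthalpy stay harmonic. That treatment yields a barrier that comes to 35.7 kcal/mol above the separated molecules, in free energy (low modes after Grimme, 1 atm) at ωB97M-V/def2-TZVP//B3LYP-D3(BJ)/def2-SVP in the gas phase. Now we change the standard state, and we have a barrier that comes to 33.3 kcal/mol above the separated molecules, in free energy (harmonic, 1 M) at ωB97M-V/def2-TZVP//B3LYP-D3(BJ)/def2-SVP in the gas phase. The low-mode version of the same entry is a barrier that comes to 33.8 kcal/mol above the separated molecules, in free energy (low modes after Grimme, 1 M) at ωB97M-V/def2-TZVP//B3LYP-D3(BJ)/def2-SVP in the gas phase.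

Next we ask where the count starts, and we move our zero to the complex of the two partners. From there the calculation has a barrier that comes to 25.2 kcal/mol above the complex of the two partners, in electronic energy at ωB97M-V/def2-TZVP//B3LYP-D3(BJ)/def2-SVP in the gas phase. The free energy entry from this zero is a barrier that comes to 29.8 kcal/mol above the complex of the two partners, in free energy (harmonic, 1 atm) at ωB97M-V/def2-TZVP//B3LYP-D3(BJ)/def2-SVP in the gas phase. With the low modes treated after Grimme we note a barrier that comes to 28.2 kcal/mol above the complex of the two partners, in free energy (low modes after Grimme, 1 atm) at ωB97M-V/def2-TZVP//B3LYP-D3(BJ)/def2-SVP in the gas phase. As for the gap between the two zeros, counted from the complex of the two partners the barrier in electronic energy at B3LYP-D3(BJ)/def2-SVP in the gas phase is 8.6 kcal/mol higher than counted from the separated molecules. The depth of the complex is no sharp number here: in a double-zeta basis close partners borrow each other's basis functions, and that lowers both the complex and the transition state by a few kcal/mol against the separated molecules.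

Where does the step lead? We write down a reaction energy that comes to -57.0 kcal/mol between the separate, relaxed molecules of the two sides, in electronic energy at ωB97M-V/def2-TZVP//B3LYP-D3(BJ)/def2-SVP in the gas phase. The blind forecast of -42.0 kcal/mol for the reaction energy in electronic energy between the separate, relaxed molecules of the two sides at ωB97M-V/def2-TZVP//B3LYP-D3(BJ)/def2-SVP in the gas phase came out 15.0 kcal/mol too high. We also have a reaction energy that comes to -51.9 kcal/mol between the minima at the two ends of the path, in electronic energy at ωB97M-V/def2-TZVP//B3LYP-D3(BJ)/def2-SVP in the gas phase. Our last entry is a reaction energy that comes to -48.3 kcal/mol between the minima at the two ends of the path, in electronic energy at B3LYP-D3(BJ)/def2-SVP in the gas phase.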